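`C[C:3]1=[C:1](c2ccccc2)[C@:6]2(Cl)[C:4](=O)[O:11][C@H:9]1[CH:8]=[CH:5]2`

As drawn, chlorine sits on the bridgehead C6, hydrogen on the bridgehead C9, a phenyl group on C1 and a methyl group on C3, and C4 is the carbonyl carbon of a lactone whose ring oxygen is O11. The reaction as drawn is `C[C:3]1=[C:1](c2ccccc2)[C@:6]2(Cl)[C:4](=O)[O:11][C@H:9]1[CH:8]=[CH:5]2>>O=[C:4]=[O:11].C[c:3]1[cH:9][cH:8][cH:5][c:6](Cl)[c:1]1-c1ccccc1`. As drawn, from left to right, this step is a retro-Diels-Alder loss of carbon dioxide from the bicyclic adduct of a 2-pyrone and an alkyne. The reactant, `C[C:3]1=[C:1](c2ccccc2)[C@@:6]2(Cl)[CH:5]=[CH:8][C@@H:9]1[O:11][C:4]2=O`, is a single bridged bicyclic lactone. Its bridgeheads, C6 and C9, are spanned by three bridges: the alkene C1-C3, the alkene C5-C8 and the lactone unit C4-O11. The product side holds two separate molecules: carbon dioxide, `O=[C:4]=[O:11]`, and a biaryl, `C[c:3]1[cH:9][cH:8][cH:5][c:6](Cl)[c:1]1-c1ccccc1`. Two bonds break, C6-C4 and C9-O11, and their loss separates the lactone bridge from the rest of the skeleton as one unit. No bond forms between atoms that are unbonded in the reactant. What is new on the product side lies in the bond types. O11-C4, a single bond in the lactone, rises to a double bond, which gives carbon dioxide its two carbon-oxygen double bonds. The six carbons C1, C3, C5, C6, C8 and C9 make up the central benzene ring of the biaryl. C6-C5, C6-C1, C8-C9 and C9-C3 are drawn single in the reactant, C5-C8 and C1-C3 are drawn double, and all six are ring bonds of that benzene in the product. C6 and C9, each bonded to four atoms in the reactant, are each bonded to three in the product. Energies, geometries and harmonic frequencies alike come from B3LYP-D3(BJ)/def2-SVP, gas phase; the class is one in which one molecule becomes two; the two reaction energies told here are taken between the separate, relaxed molecules of the two sides, as the product side's energy less the reactant side's; free energies are for ideal gases at 298.15 K, each species at 1 atm. This step's reaction energy is -48.5 kcal/mol in electronic energy and -63.0 kcal/mol in free energy: a correction of -14.5 kcal/mol. -13.6 kcal/mol is the entropy term by itself: splitting one molecule into two trades vibration for translation and rotation; beside the entropy term stands -0.9 kcal/mol of zero-point energy and thermal enthalpy. Over all 8,144 computed steps in which one molecule becomes two, whatever their class, none larger than 24 non-hydrogen atoms, the middle one of the corrections is -15.1 kcal/mol; four in five stay between -17.1 kcal/mol and -13.3 kcal/mol; for a similar step of a class not counted here: take 15.1 kcal/mol off its electronic reaction energy; margin 2.0 kcal/mol. That margin comes from the steps counted, most of which lose a small molecule, and does not hold for every class: many steps that split a molecule take off about 18 kcal/mol. Narrowed to this class (367 counted steps) the median correction is -13.5 kcal/mol and four in five fall between -14.4 kcal/mol and -12.9 kcal/mol; the step told here stands under that range. The reaction energy in free energy of a further step of this class is estimated by its electronic reaction energy less 13.5 kcal/mol, the margin being 0.9 kcal/mol (how far that range reaches from its median); neither margin says how accurate a reaction energy is at this level: each measures the spread of the correction. On this step the coarser rule gives -63.6 kcal/mol against -63.0 kcal/mol computed: 0.6 kcal/mol apart, inside the coarser rule's margin of 2.0 kcal/mol. By the class's median, -48.5 kcal/mol less 13.5 kcal/mol, the estimate for this step is -62.0 kcal/mol: a gap of 1.0 kcal/mol to the computed -63.0 kcal/mol, outside the class's margin of 0.9 kcal/mol; on this step the rule by the count of molecules is the closer of the two.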